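Study notes, to reread later. Reactant end of the path: two separate molecules, with no bond between them yet. The whole step as drawn is `COC(=O)C[N+:9](=[CH2:2])[O-:4].c1coc(C[C:1]#[CH:6])n1>>COC(=O)C[N:9]1[CH2:2][CH:6]=[C:1](Cc2ncco2)[O:4]1`.

Left-hand molecule, `[CH2:2]=[N+:9]([O-:4])CC(=O)OC`: N9 carries the formal positive charge and O4 the formal negative one. N9 is double-bonded to C2, a methylene end, and single-bonded to O4. Its third substituent is a methylene group that bears the methyl ester. So C2, N9 and O4 make a chain of three atoms, and the two ends of that chain are where the drawing puts new bonds.

Right-hand molecule, `[CH:6]#[C:1]Cc1ncco1`: a terminal alkyne. C6 bears the hydrogen, and C1 bears a methylene side arm. That arm links on to a five-membered ring holding one oxygen and one nitrogen. This ring carries no label in the drawing, so none of its bonds is drawn to change.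

Now the right side of the arrow, `COC(=O)C[N:9]1[CH2:2][CH:6]=[C:1](Cc2ncco2)[O:4]1`. Two bonds form, C2-C6 and O4-C1. A new ring closes, made of N9, C2, C6, C1 and O4, five atoms in all. The oxygen end goes to the carbon with the side arm, and C2 goes to the carbon with the hydrogen. C2-N9 drops to a single bond. C6-C1 is a triple bond on the left and a double bond on the right. The formal charges on N9 and O4 are gone on the right.

The step drawn here, read from left to right, is a 1,3-dipolar cycloaddition of a nitrone to an alkyne.

Conventions for these notes: the level is B3LYP-D3(BJ)/def2-SVP in the gas phase, the energies are given in electronic energy and a barrier is counted from the complex of the two partners, unless something else is named. Also, by bond order is meant the Wiberg bond order in the IAO basis.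

Now the path. Look at the two pairs of atoms that have to join, C2 with C6 and O4 with C1: once 1% of the stretch of the path in which the bonds change lies behind, the electronic energy at B3LYP-D3(BJ)/def2-SVP in the gas phase has come to 6.1 kcal/mol above the complex of the two partners; C2-C6 measures 2.66 Å (bond order 0.06), O4-C1 measures 2.52 Å (0.06).

With C2-C6 and O4-C1 as the bonds to watch, where does the transition state lie? The transition state is reached at 38% of the stretch of the path in which the bonds change. How high does it stand? The climb comes out as a barrier that comes to 14.4 kcal/mol above the complex of the two partners, in electronic energy at B3LYP-D3(BJ)/def2-SVP in the gas phase. Beside it stands a barrier that comes to 18.3 kcal/mol above the complex of the two partners, in electronic energy at ωB97M-V/def2-TZVP//B3LYP-D3(BJ)/def2-SVP in the gas phase. How far have the two forming bonds come at that saddle point? At the transition state the two forming bonds stand, on average, at 30% of their change in bond order; under 40% counts as early and over 60% as late, so it is early; the per cent of the stretch measures something else, the place on the way. The path runs in one stage.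

Now C2-C6 and O4-C1 again: once 50% of the stretch of the path in which the bonds change lies behind, the electronic energy at B3LYP-D3(BJ)/def2-SVP in the gas phase has come to 12.0 kcal/mol above the complex of the two partners; C2-C6 measures 2.01 Å (bond order 0.55), O4-C1 measures 2.06 Å (0.42). The path goes on beyond the point at 50% of that stretch: the energy there is still 58.1 kcal/mol above the minimum at the product end of the path. The calculation finds a reaction energy that comes to -46.1 kcal/mol between the minima at the two ends of the path, in electronic energy at B3LYP-D3(BJ)/def2-SVP in the gas phase.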